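Both reactants are six-membered rings with two double bonds: `F[C:7]1=[CH:1][CH2:3][CH:11]=[CH:8][CH2:9]1` for the fluoro member and `Clc1cccc([C:7]2=[CH:1][CH2:3][CH:11]=[CH:8][CH2:9]2)c1` for the 3-chlorophenyl member. In each, C1-C7 and C8-C11 are the drawn double bonds, C3 bears H3 and C9 bears H9. H3-H9 forms, H3-C3 and C9-H9 break, and the ring ends up as the benzene ring of `F[c:7]1[cH:1][cH:3][cH:11][cH:8][cH:9]1` or `Clc1cccc(-[c:7]2[cH:1][cH:3][cH:11][cH:8][cH:9]2)c1`. The varied group stands on C7, a ring carbon that carries neither of the departing hydrogens. C7 is bonded to C9, one of the two carbons that give up a hydrogen; C1 lies between C7 and C3.

The forecaster reasoned that the transition state would be largely insensitive to a group on a ring carbon that gives up no hydrogen. It thought that the fluoro group would ease the hydrogen transfer by a small amount. It reasoned that the 3-chlorophenyl group would stay conjugated with the ring on both sides of the reaction and that its chlorine would be felt only faintly at C7. The forecaster expected the two barriers to be very close, with the fluoro member the lower of the two.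

The level is ωB97M-V/def2-TZVP//B3LYP-D3(BJ)/def2-SVP in the gas phase and the energies are given in electronic energy, unless something else is named; a barrier is counted from the reactant at its lowest located minimum. Concerning the two barriers, the blind forecast that the two barriers would come out about the same does not hold: the barrier in electronic energy above the reactant at its lowest located minimum at ωB97M-V/def2-TZVP//B3LYP-D3(BJ)/def2-SVP in the gas phase for the 3-chlorophenyl member, 49.5 kcal/mol, is lower than that for the fluoro member, 53.7 kcal/mol. The blind forecast of 0.6 kcal/mol for the gap between the two barriers in electronic energy above the reactant at its lowest located minimum at ωB97M-V/def2-TZVP//B3LYP-D3(BJ)/def2-SVP in the gas phase came out 3.6 kcal/mol too small. In the calculation, the barrier in electronic energy above the reactant at its lowest located minimum at ωB97M-V/def2-TZVP//B3LYP-D3(BJ)/def2-SVP in the gas phase of the 3-chlorophenyl member lies 4.2 kcal/mol below that of the fluoro member.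

The group stands on C7. The next bond to ask about is C9-H9, on the carbon bonded to C7, and then H3-C3, on the carbon reached through C1. The bond orders are of Wiberg's kind, in the IAO basis, at B3LYP-D3(BJ)/def2-SVP. At the saddle point, C9-H9 and H3-C3 are about equally far along at the transition state of the fluoro member, and H3-C3 and C9-H9 are about equally far along at the transition state of the 3-chlorophenyl member. Setting the two saddle points side by side, the two members are about the same in the mean share of their change in bond order that the three forming and breaking bonds have made, the share of its change in bond order that H3-H9 has made, the share of its change in bond order that H3-C3 has made, the share of its change in bond order that C9-H9 has made and the synchronicity, all at the transition state. On the position along the path, the transition state is central in both members.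

The end of the step comes next, with benzene ring and hydrogen molecule formed and apart. Here the reaction energy in electronic energy between the separate, relaxed molecules of the two sides at ωB97M-V/def2-TZVP//B3LYP-D3(BJ)/def2-SVP in the gas phase for the 3-chlorophenyl member, 0.6 kcal/mol, is lower than that for the fluoro member, 2.4 kcal/mol. The barrier in electronic energy above the reactant at its lowest located minimum at B3LYP-D3(BJ)/def2-SVP in the gas phase for the 3-chlorophenyl member, 46.3 kcal/mol, is lower than that for the fluoro member, 50.2 kcal/mol.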